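`CC(=O)N(C)[C:8]1=[CH:6][C:1](=[O:5])[C:10](=[O:3])[O:7]1`

Both reactants are five-membered rings of C8, C6, C1, C10 and O7, with the carbonyl oxygen O5 on C1 and the carbonyl oxygen O3 on C10. One carries an acetyl(methyl)amino group on C8, `CC(=O)N(C)[C:8]1=[CH:6][C:1](=[O:5])[C:10](=[O:3])[O:7]1`. The other carries a chlorine there, `[O:5]=[C:1]1[CH:6]=[C:8](Cl)[O:7][C:10]1=[O:3]`. Two bonds break, O7-C10 and C10-C1, and C10 leaves with O3 as carbon monoxide. O7-C8 rises to a double bond, C1-C6 rises to a double bond, C10-O3 rises to a triple bond and C6-C8 drops to a single bond. The varied group thus stands on an atom that breaks no bond of its own, directly beside O7 and C6.

What should that group do to the barrier? The forecaster pictured O7 pulling away from C10 and pushing its lone pair onto C8. It expected C8 to take on electron-poor carbonyl character. The forecaster reasoned that the nitrogen would feed electron density into C8 and stabilize the transition state. The forecaster argued that chlorine would withdraw density from that same carbon. The forecaster concluded that the acetyl(methyl)amino member would have the lower barrier and that a gap of definite size would separate the two members.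

Barriers are counted from the reactant at its lowest located minimum; unless something else is named they are given in electronic energy, in the gas phase, at ωB97M-V/def2-TZVP//B3LYP-D3(BJ)/def2-SVP. The blind forecast that the acetyl(methyl)amino member would have the lower barrier does not hold: the barrier in electronic energy above the reactant at its lowest located minimum at ωB97M-V/def2-TZVP//B3LYP-D3(BJ)/def2-SVP in the gas phase for the chloro member, 18.4 kcal/mol, is lower than that for the acetyl(methyl)amino member, 22.9 kcal/mol. On the size of the gap, the blind forecast of 3.0 kcal/mol for the gap by which the acetyl(methyl)amino member would lie below the other, both barriers taken in electronic energy above the reactant at its lowest located minimum at ωB97M-V/def2-TZVP//B3LYP-D3(BJ)/def2-SVP in the gas phase, came out 7.5 kcal/mol too large. With the group on C8 as the one change, the barrier in electronic energy above the reactant at its lowest located minimum at ωB97M-V/def2-TZVP//B3LYP-D3(BJ)/def2-SVP in the gas phase of the chloro member lies 4.5 kcal/mol below that of the acetyl(methyl)amino member.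

What do the two transition states look like? The charges are IAO charges and the bond orders are of Wiberg's kind, in the IAO basis, at B3LYP-D3(BJ)/def2-SVP. O7 stands next to C8, and O7-C10 is the bond to ask about now. The share of its change in bond order that O7-C10 has made at the transition state of the acetyl(methyl)amino member, 76%, and that at the transition state of the chloro member, 80%, are about the same.

The other bond that breaks is C10-C1. The share of its change in bond order that C10-C1 has made at the transition state of the acetyl(methyl)amino member, 58%, is larger than that at the transition state of the chloro member, 44%.

How do the two bonds stand within each member? Here at the transition state of the acetyl(methyl)amino member, O7-C10 is further along than C10-C1, and at the transition state of the chloro member, C10-C1 is less advanced than O7-C10. As for the place on the path, the transition state is late in both members.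

Next come the charges on the two atoms of O7-C10: the charge on O7 at the transition state of the chloro member, -0.38 e, is more positive than that at the transition state of the acetyl(methyl)amino member, -0.46 e, and the charge on C10 at the transition state of the chloro member, 0.34 e, is more positive than that at the transition state of the acetyl(methyl)amino member, 0.28 e. The calculation also shows C1 with a charge of 0.42 e at the transition state of the acetyl(methyl)amino member and C1 with a charge of 0.40 e at the transition state of the chloro member.

Where does the step end? The reaction energy in electronic energy between the separate, relaxed molecules of the two sides at ωB97M-V/def2-TZVP//B3LYP-D3(BJ)/def2-SVP in the gas phase for the chloro member, 1.8 kcal/mol, is lower than that for the acetyl(methyl)amino member, 8.3 kcal/mol. The barrier in electronic energy above the reactant at its lowest located minimum at B3LYP-D3(BJ)/def2-SVP in the gas phase for the acetyl(methyl)amino member, 23.6 kcal/mol, is higher than that for the chloro member, 17.6 kcal/mol.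

How does the barrier go with the change in bond order of C10-C1 at the transition state?

In this pair the lower barrier in electronic energy above the reactant at its lowest located minimum at ωB97M-V/def2-TZVP//B3LYP-D3(BJ)/def2-SVP in the gas phase goes with the smaller share of its change in bond order that C10-C1 has made at the transition state.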